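The bonds to be made in `C/[N+:9]([O-:5])=[CH:8]/c1cccc(Cl)c1.C[C:3]#[CH:2]>>C[N:9]1[O:5][C:3](C)=[CH:2][C@H:8]1c1cccc(Cl)c1` are C8-C2 and O5-C3. The step drawn here, read from left to right, is a 1,3-dipolar cycloaddition of a nitrone to an alkyne. The nitrone carries a methyl group on N9, which bears the formal positive charge, and O5, which bears the formal negative charge, sits on the same nitrogen. C8 is doubly bonded to N9 and holds one hydrogen and a phenyl group with chlorine in the meta position. The alkyne is propyne: C2 is its terminal carbon, with one hydrogen, and C3 carries the methyl group. C2 bonds to C8 and C3 bonds to O5, which places the methyl-bearing carbon next to oxygen in the product. No drawn bond breaks outright: C8-N9 drops to a single bond, and C2-C3, a triple bond in propyne, is a double bond in the product. The product is a neutral five-membered ring running N9, O5, C3, C2, C8 and closing on N9. In that ring C8 is a stereocentre, drawn as one configuration. Every barrier here is an electronic energy at B3LYP-D3(BJ)/def2-SVP; a solvent model enters by single points alone, on the geometries optimised in the gas phase; as its zero a barrier has the separated molecules. This step's barrier stands at 11.7 kcal/mol in the gas phase and at 15.9 kcal/mol in a conductor-like polarizable continuum model of acetonitrile; the shift with the change of medium is +4.2 kcal/mol. In the class as counted, 473 steps, the median of the shifts is +3.8 kcal/mol, and +2.3 kcal/mol to +5.1 kcal/mol is the span of eight in ten; this step, itself counted, lies within that span. For a further step that belongs to this class, the barrier in the conductor-like model of acetonitrile is estimated as the one in the gas phase plus 3.8 kcal/mol, the margin being 1.5 kcal/mol (so far does the span reach from its median); the margin is as wide as the shift scatters in the class and says nothing of a model's accuracy. Taking this step as the case, 11.7 kcal/mol plus 3.8 kcal/mol is 15.5 kcal/mol, beside 15.9 kcal/mol computed in the conductor-like model of acetonitrile, and that leaves 0.4 kcal/mol, inside the margin; without the 3.8 kcal/mol of the rule the gap is 4.2 kcal/mol.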